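`N[C:5]1=[CH:1]N[C:3](=O)[O:4]C1`

An amino group sits on C5 and a ring nitrogen on C1, at the two ends of a carbon-carbon double bond, in the step `N[C:5]1=[CH:1]N[C:3](=O)[O:4]C1>>N[C:5]1([CH:1]2N[C:3]2=O)C[O:4]1`. In this step, as in every member of its class, a carbon-carbon bond forms, a carbon-oxygen bond forms, a carbon-oxygen bond breaks and a carbon-carbon double bond becomes a single bond; the members are steps that start from one molecule, all from a public data set and recomputed here. The sorting looks at the changing bonds and at which of them share an atom, at nothing beyond in the molecule; the members hold up to 10 non-hydrogen atoms. The reactant is a single six-membered ring of four carbons, one nitrogen and one oxygen. From C5 the ring runs through the double bond to C1, which bears one hydrogen, then to a nitrogen that also bears one hydrogen, then to C3, then to O4, and through a methylene group back to C5. C3 carries a carbonyl oxygen and stands between the ring nitrogen and O4, as the carbon of a cyclic carbamate. In the step, C3-O4 breaks and the six-membered ring opens. C3-C1 forms between the carbonyl carbon and the hydrogen-bearing ring carbon. C5-O4 forms at the carbon with the amino group, and C5-C1 drops to a single bond. At the saddle point the reacting atoms C1, C3, O4 and C5 form a ring of four atoms. The product holds two new three-membered rings: an oxirane of C5, O4 and the methylene carbon, and an aziridinone of C1, the nitrogen and C3. On geometries from B3LYP-D3(BJ)/def2-SVP throughout: electronic energies in the gas phase, with barriers from the minimum at the reactant end of the path. 93.2 kcal/mol at B3LYP-D3(BJ)/def2-SVP, 90.9 kcal/mol at ωB97M-V/def2-TZVP: this step's barrier moves by -2.3 kcal/mol between the two. In its class, 125 steps computed alike, the same change comes to +0.1 kcal/mol in the median and to between -1.9 kcal/mol and +3.1 kcal/mol in eight of ten: this step lies under the lower end of that span. The class's median move, +0.1 kcal/mol, is small: what counts on a next step of this class computed alike is the allowance: the barrier at B3LYP-D3(BJ)/def2-SVP with the median added came within 3.0 kcal/mol of the barrier at ωB97M-V/def2-TZVP in eight of ten or more of these steps. This step itself: 93.2 kcal/mol at B3LYP-D3(BJ)/def2-SVP against 90.9 kcal/mol at ωB97M-V/def2-TZVP, 2.3 kcal/mol apart; with the median added 93.3 kcal/mol, 2.4 kcal/mol apart: within the allowance; on this step the median added makes the miss larger, not smaller; the allowance is the greater distance from the median to an end of the span, so a step past the end nearer the median may still lie within it. The 125 steps counted include this step.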